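Here is the reaction as drawn, and the groups on its reacting atoms are what I look at: `[F:8][C:3][F:6].CC(C)(c1ccc(C(F)(F)F)cc1)[C:9]#[CH:2]>>CC(C)(c1ccc(C(F)(F)F)cc1)[C:9]1=[CH:2][C@@:3]1([F:8])[F:6]`. As drawn, from left to right, this step is an addition of a singlet carbene to an alkyne (a cyclopropene forms). The small partner is a single carbon, C3, that carries two fluorines, F6 and F8, and no hydrogen. The other partner has its carbon-carbon triple bond, C2-C9, at the end of the molecule. C2 is the terminal carbon and bears one hydrogen. C9 is the inner alkyne carbon, and its neighbour is a quaternary carbon. That quaternary carbon holds two methyl groups and a benzene ring, which places the ring one carbon away from C9. The ring carries a trifluoromethyl group in the para position. The two ends of the triple bond are plainly different as drawn, with a hydrogen on C2 and a carbon substituent on C9. Two bonds form, C3-C2 and C3-C9, and both run from the one carbene carbon to the two alkyne carbons. The drawn product holds a new three-membered ring made of carbons alone. In that product C2-C9 is drawn as a double bond, C3 is the ring carbon that bears F6 and F8, C2 bears its hydrogen, and C9 bears the quaternary carbon. The two barriers told here count from the separated molecules; in this class two molecules meet at the saddle point; all at B3LYP-D3(BJ)/def2-SVP in the gas phase, the geometries and harmonic frequencies too. To the electronic barrier is added the change in zero-point energy, the energy that a molecule's vibrations keep even at absolute zero. The electronic barrier of this step, 4.1 kcal/mol, becomes 4.9 kcal/mol with zero-point energy: the correction amounts to +0.8 kcal/mol. 94 of this class's steps give a median correction of +0.8 kcal/mol; their middle four fifths span +0.6 kcal/mol to +0.9 kcal/mol; the step told here lies inside that range. To estimate a further step of this class, add 0.8 kcal/mol to its electronic barrier and expect to be within 0.2 kcal/mol, as for at least four in five counted steps. 4.1 kcal/mol plus 0.8 kcal/mol makes 4.9 kcal/mol; computed: 4.9 kcal/mol; the gap, 0.0 kcal/mol, lies inside the margin. This step's electronic barrier is better taken from ωB97M-V/def2-TZVP, which on the same geometries gives 11.4 kcal/mol.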